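`C[C:9](/[CH:3]=[N:8]/c1ccc(-c2ccncc2)cc1)=[N+:1]=[N-:7]`

Is N8-N7 the one bond to be made, and is any bond to be broken, in `C[C:9](/[CH:3]=[N:8]/c1ccc(-c2ccncc2)cc1)=[N+:1]=[N-:7]>>C[c:9]1[cH:3][n:8](-c2ccc(-c3ccncc3)cc2)[n:7][n:1]1`?

The step drawn here, read from left to right, is a ring closure of an alpha-diazoimine to a 1,2,3-triazole.

N8-N7 is the one bond that forms, and it is new on the product side. The drawing marks no bond as broken, and no pair of atoms joined on the left stands apart on the right.

What is the molecule on the left? It is an open chain with a diazo group and an imine on neighbouring carbons. C9 is the diazo carbon. N1, bonded to C9, is the inner diazo nitrogen and bears the formal positive charge; N7, bonded to N1, is the terminal one and bears the formal negative charge. C3 is the imine carbon, bonded to C9 and double bonded to N8. N7 and N8 stand at the two ends of the chain of five atoms running through N1, C9 and C3.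

What is the molecule on the right? It is a five-membered ring of those same five atoms, with no formal charge on any of them. Read with alternating bonds, C3-C9 rises to a double bond, and N8-C3 and C9-N1 each drop to a single bond.

What sits at these atoms? C9 bears a methyl group and C3 bears one hydrogen. N8 bears a benzene ring, and the ring position para to N8 carries a pyridine ring, linked through the carbon para to the pyridine nitrogen. N1 and N7 bear no substituent.

All energies are electronic energies in the gas phase; each reaction energy is taken between the minima at the two ends of the path; the two levels differ in how the energy is computed, not in the structures: the geometries are those of B3LYP-D3(BJ)/def2-SVP.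

At B3LYP/def2-SVP this step's reaction energy is -19.4 kcal/mol; at B3LYP-D3(BJ)/def2-SVP it is -20.3 kcal/mol; the shift is -0.9 kcal/mol.

Within the class, over 38 counted steps, the same change of level shifts the reaction energy by -0.9 kcal/mol in the median, by -1.2 kcal/mol to -0.9 kcal/mol in eight of ten; among those counted, this step lies at the upper end of that span.

As to a further step of the class, its reaction energy at B3LYP/def2-SVP less 0.9 kcal/mol stands for the one at B3LYP-D3(BJ)/def2-SVP, usually to within 0.3 kcal/mol (how far that span reaches from its median); what the margin covers is the shift's spread among the counted steps, not the error of either level.

On this step -19.4 kcal/mol less 0.9 kcal/mol gives -20.3 kcal/mol, which is the value computed at B3LYP-D3(BJ)/def2-SVP to the tenth.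

How often such an estimate holds was counted on some computed cases of the class; for further cases it may hold less often.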